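Which bonds have to be made and broken in `CC(C)C[C:2]1=[C:6](Cl)[C:3](=[O:8])[C:9](=[O:4])[O:10]1>>CC(C)C[C:2]([C:6](Cl)=[C:3]=[O:8])=[O:10].[C-:9]#[O+:4]`?

The step drawn here, read from left to right, is a loss of carbon monoxide from a furan-2,3-dione to an alpha-oxoketene.

Two bonds have to break, O10-C9 and C9-C3, and no bond forms between atoms that were apart; every other change is a change of order along a bond already there. Take the reactant, `CC(C)C[C:2]1=[C:6](Cl)[C:3](=[O:8])[C:9](=[O:4])[O:10]1`, atom by atom. It is a ring of five atoms: O10, C2, C6, C3 and C9 in that order, closing back on O10. C2 and C6 are joined by the one carbon-carbon double bond of the ring. C2 carries the isobutyl group and the ring oxygen O10, and C6 carries the chlorine. C3 and C9 stand side by side, each bearing a doubly bonded oxygen: O8 on C3, O4 on C9. No ring atom bears a hydrogen. C9 is held in the ring by two bonds, one to O10 and one to C3, and these are the two that are cut, so C9 leaves with O4 and nothing else.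

The departing pair is `[C-:9]#[O+:4]`, carbon monoxide, where C9-O4 rises to a triple bond, with the formal negative charge drawn on C9 and the positive one on O4. The other product is the open chain `CC(C)C[C:2](=[O:10])[C:6](Cl)=[C:3]=[O:8]`. In it O10-C2 rises to a double bond, which makes C2 a ketone carbon bearing the isobutyl group. C6-C2 drops to a single bond, and C3-C6 rises to a double bond. C6 keeps its chlorine, and C3 is now the ketene carbon, bonded to C6 and O8 alone. O8 is drawn doubly bonded to C3 on both sides of the arrow.

Gas phase, electronic energies, barriers from the reactant at its lowest located minimum; the geometries come from B3LYP-D3(BJ)/def2-SVP.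

The barrier of this step: 31.3 kcal/mol at B3LYP-D3(BJ)/def2-SVP; 28.5 kcal/mol at B3LYP-D3(BJ)/def2-TZVP; the move, -2.8 kcal/mol.

Of its class 219 steps are computed alike: for them that move has a median of -3.4 kcal/mol, and eight of ten lie between -4.3 kcal/mol and -2.9 kcal/mol: this step lies over the upper end of that span.

The barrier at B3LYP-D3(BJ)/def2-SVP with the class's median added came within 0.9 kcal/mol of the barrier at B3LYP-D3(BJ)/def2-TZVP in eight of ten or more of these steps: allow for as much on a next step of the class.

This step's own sum, 27.9 kcal/mol, misses its barrier at B3LYP-D3(BJ)/def2-TZVP by 0.6 kcal/mol: within the allowance.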